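`CO[C:7]1=[C:8](OC(C)=O)[CH2:2][N:1]=[N:5][CH2:4]1>>CO[C:7]([C:8](OC(C)=O)=[CH2:2])=[CH2:4].[N:1]#[N:5]`

`CO[C:7]1=[C:8](c2ccccn2)[CH2:2][N:1]=[N:5][CH2:4]1>>CO[C:7]([C:8](c1ccccn1)=[CH2:2])=[CH2:4].[N:1]#[N:5]`

Read from left to right, both reactions drawn here are of one class: each is a retro-Diels-Alder loss of dinitrogen from a 3,6-dihydropyridazine to a diene.

The single change between the two structures is the group on C8: the acetoxy member carries an acetoxy group there, bound through its oxygen, and the 2-pyridyl member a pyridine ring, bound through the ring carbon next to the ring nitrogen. Everything else is common to both reactions. Each reactant is a six-membered ring with two neighbouring nitrogen atoms. Going round it, the methylene carbon C2 is bonded to N1, N1 is double-bonded to N5, N5 is bonded to the methylene carbon C4, C4 is bonded to C7, C7 is double-bonded to C8, and C8 is bonded back to C2. C7 bears a methoxy group. Two bonds break, C2-N1 and C4-N5, and no bond forms between atoms that were apart. C2-C8 and C7-C4 each rise to a double bond, C8-C7 drops to a single bond, and N5-N1 rises to a triple bond. The changed group stands on C8, next to C2, an atom of a breaking bond; C8 itself keeps all its neighbours. The products are dinitrogen, from N1 and N5, and a diene with the methylene ends C2 and C4, its inner carbons bearing the methoxy group and the changed group.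

Electronic energy and the level B3LYP-D3(BJ)/def2-SVP hold for every barrier here; one set of geometries, from the gas phase, serves both media; a gap is called only where it is larger than 1.0 kcal/mol; either member's barrier starts from the reactant at its lowest located minimum. The acetoxy member comes to a barrier of 11.2 kcal/mol in the gas phase, the 2-pyridyl member to one of 10.5 kcal/mol; at 0.7 kcal/mol apart the two are too close to call. In a conductor-like polarizable continuum model of acetonitrile the barrier is 11.6 kcal/mol for the acetoxy member and 13.0 kcal/mol for the 2-pyridyl member; between the two lies a gap of 1.4 kcal/mol, the acetoxy member being the lower. Set against the gas phase, the conductor-like model of acetonitrile moves the acetoxy member's barrier by +0.4 kcal/mol and the 2-pyridyl member's by +2.5 kcal/mol; with its sign, as the 2-pyridyl member's barrier less the acetoxy member's, the gap reads -0.7 kcal/mol and then +1.4 kcal/mol: a move of 2.1 kcal/mol. Taking the counted pairs of the class together, 315 pairs of 253 reactions, a single barrier moves by a median of 1.9 kcal/mol, the gap of a pair by a median of 0.4 kcal/mol, signs left aside; eight of ten gaps keep within 0.8 kcal/mol; 144 of the pairs have a gap that is called in the gas phase: in the conductor-like model of acetonitrile the order is kept in 124 of these, turned round in 1 and too close to call in 19; this pair is one of those counted. With a further pair of the class in view, what the gap is in the gas phase serves as the estimate in the conductor-like model of acetonitrile, and 0.8 kcal/mol is what eight of ten keep within; against a gap's 0.4 kcal/mol, a barrier's own median move is 1.9 kcal/mol: twice as much or more; what is counted is how the change of medium carries through a pair, not the error of the continuum model. The gap of this pair moves by 2.1 kcal/mol, which lies beyond the 0.8 kcal/mol of eight in ten; too close to call in the gas phase, the pair's order is called in the conductor-like model of acetonitrile: the acetoxy member has the lower barrier.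

How often such an estimate holds was counted on some computed cases of the class; for further cases it may hold less often.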